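Student: How high is the barrier for `CC(=O)[C@H:1]([O:4][C:9](C)=[O:7])[CH2:8]C(F)(F)F>>C[C:9]([OH:7])=[O:4].CC(=O)/[CH:1]=[CH:8]\C(F)(F)F`, and what does its transition state look like?

Tutor: The forecaster pictured O7 plucking H8 from C8 while O4 left C1 in one six-membered cycle. As drawn, from left to right, this step is an ester pyrolysis (syn elimination of an acid from a carboxylic or carbonic ester).

Let us read the drawing slowly, since everything starts there. In the reactant `C[C:9](=[O:7])[O:4][C@H:1]([CH2:8]C(F)(F)F)C(C)=O`, C1 carries the acetyl group and the acetate oxygen O4, and the neighbouring C8 carries H8 and the trifluoromethyl group. The acetate group is joined to C1 through O4, and its carbonyl oxygen O7 is the atom that receives H8. So H8-O7 forms, H8-C8 breaks and C1-O4 breaks in the same step. C8-C1 rises to a double bond, O4-C9 rises to a double bond and C9-O7 drops to a single bond. One molecule becomes two: the acid `CC(=O)O` and the alkene `CC(=O)/C=C\C(F)(F)F`, whose drawing puts the acetyl and trifluoromethyl groups cis.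

Now for the substituents. The forecaster reasoned that the acetyl group would destabilise developing positive character on C1. That should push the barrier up compared with a simple alkyl acetate. It reasoned that the trifluoromethyl group would acidify H8 and ease its transfer to O7. That should partly compensate. The forecaster reasoned from these two opposing pulls to a figure for the barrier.

The geometry came from the same thinking. The forecaster expected the acetyl group to hold back the stretch of C1-O4 somewhat. It expected that bond to be largely but not fully broken at the saddle point. The forecaster expected H8 to sit between C8 and O7. It concluded that the transition state would be central.

Now let us go through the calculation one item at a time, beginning with the carbon-oxygen bond that breaks. The optimised reactant has a C1-O4 distance of 1.43 Å at the reactant end of the path, and the saddle point has a C1-O4 distance of 1.94 Å at the transition state. The forecast of 2.05 Å for C1-O4 was 0.11 Å too long, which counts as a hit.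

The hydrogen comes next. On the carbon side, the reactant has an H8-C8 distance of 1.10 Å at the reactant end of the path, and the saddle point has an H8-C8 distance of 1.35 Å at the transition state. Then the oxygen side: the product end of the path has an H8-O7 distance of 0.97 Å at the product end of the path, and the saddle point has an H8-O7 distance of 1.25 Å at the transition state. The forecast of 1.30 Å for H8-O7 was 0.05 Å too long, which counts as a hit.

The reacting atoms form a ring of six atoms, and that ring has an angle H8-C8-C1-O4 of 17° at the transition state.

How far has each bond come? One note on terms: by bond order is meant the Wiberg bond order in the IAO basis, by charge the IAO charge, at B3LYP-D3(BJ)/def2-SVP. Of the two bonds that break, the bond order of H8-C8 at the transition state, 0.42, and that of C1-O4, 0.41, are about the same. On the carbon skeleton, the saddle point has C8-C1 with a bond order of 1.31 at the transition state. Around C9, the acetate group shows O4-C9 with a bond order of 1.41 and C9-O7 with a bond order of 1.42. In terms of progress, H8-C8 has made 55% of its change in bond order, and C1-O4 has made 55% of its change in bond order. For the bond to oxygen, H8-O7 has made 49% of its change in bond order. On average the three forming and breaking bonds stand at 53% of their change in bond order, and the saddle point has a synchronicity of 0.96 at the transition state. The blind forecast that the transition state would be central holds: the saddle point is central.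

That leaves your first question, the energy. Unless something else is named, barriers are counted from the minimum at the reactant end of the path and given in free energy (low modes after Grimme, 1 M), in the gas phase, at ωB97M-V/def2-TZVP//B3LYP-D3(BJ)/def2-SVP. The path has a single stage. The step as a whole carries a reaction energy that comes to 15.5 kcal/mol between the minima at the two ends of the path, in free energy (low modes after Grimme, 1 M) at ωB97M-V/def2-TZVP//B3LYP-D3(BJ)/def2-SVP in the gas phase. For the climb to the saddle point, the calculation gives a barrier of 51.9 kcal/mol above the minimum at the reactant end of the path, in free energy (low modes after Grimme, 1 M) at ωB97M-V/def2-TZVP//B3LYP-D3(BJ)/def2-SVP in the gas phase. The blind forecast of 44.0 kcal/mol for the barrier in free energy (low modes after Grimme, 1 M) above the minimum at the reactant end of the path at ωB97M-V/def2-TZVP//B3LYP-D3(BJ)/def2-SVP in the gas phase was 7.9 kcal/mol too low.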